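A: Every bond stays in place across this step, and start and end are drawn alike: `COc1cc(C(=O)Nc2s[c:8]([CH3:4])[c:2](-[c:1]3[c:5]([O:6]C)ccc(OC)[cH:7]3)[n:3]2)cc(OC)c1OC`.

B: The moving part is C1-C2, the single bond from the six-membered ring to the five-membered ring that holds N3. An amide at the far end of that five-membered ring carries a second benzene ring with three methoxy groups, and that whole arm stays out of the motion. The motion is a rotation around the bond linking two aromatic rings, through the plane.

A: Which tool produced the numbers for this path?

B: OrbMol v2 (a neural network potential) produced both energies and geometries.

A: What flanks the moving bond?

B: Around C1-C2, C7 bears a hydrogen, C5 bears a methoxy group, N3 is bare and C8 bears a methyl group.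

A: What did the forecaster make of the drawing?

B: The forecaster took the named passage as the less crowded of the available flat arrangements, with the methoxy group kept away from the methyl group. It still saw H7 pushing into the methyl group on C8, softened by the outward splay of the five-membered ring. It also placed O6 near N3, with the lone pairs of oxygen and nitrogen repelling each other and no hydrogen bond to compensate. It judged that the methoxy methyl stayed turned away in the ring plane and could relieve little of this. It let conjugation between the rings pay back part of the cost, though not enough to make the flat form a minimum, and so it pictured a clearly twisted minimum, beyond that of a simple phenylthiazole with a single methyl neighbour. It called the barrier modest, as the contact set a hydrogen against a methyl group rather than substituent against substituent, with the oxygen-nitrogen repulsion adding a further share.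

A: What did the calculation find at the top of the path?

B: At the saddle point C5 faces N3 and C7 faces C8. At the saddle point the twist of one ring against the other comes to 0°; it is about 60° in the first minimum and about 65° in the second minimum. The dihedral angle C5-C1-C2-C8 measures 180° at the saddle point.

A: And the contacts on each edge?

B: Where C5 passes N3, the nearest approach is O6···N3 at 2.61 Å. Where C7 passes C8, H7···H4 closes to 2.04 Å at the saddle. C1-C2 is 1.48 Å in the first minimum, 1.49 Å at the saddle and 1.48 Å in the second minimum. The angle C5-C1-C2 goes from 121° through 124° in the transition structure to 121°.

A: What does the passage cost?

B: Counting starts at the starting form, with gas-phase electronic energy. The path makes a climb of 7.5 kcal/mol to the saddle point. One starting conformer lies behind the barrier.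

A: How do the two ends compare?

B: The end minus the start is 0.1 kcal/mol, too little to call one the lower.

A: How did the forecast fare on the barrier?

B: On the barrier the forecaster offered 3.0 kcal/mol, which is 4.5 kcal/mol too low.

A: And on the geometry?

B: On the twist at the start the forecaster named 50°, which is about 10° too narrow.

A: How far can these energies be trusted?

B: The potential imitates ωB97M-V/def2-TZVPD.

A: Which passage stayed outside this study?

B: A second flat form, C5 beside C8, was left out.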